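Which bonds change when these two molecules react, how high is the barrier of the step, and what margin belongs on a further reaction of its class?

In the nitrone `CC[N+:4](=[CH2:3])[O-:8]`, N4 bears an ethyl group and a formal positive charge. It is joined by a double bond to C3, a methylene end with two hydrogens and no further group, and by a single bond to O8, which bears a formal negative charge and no other substituent. In the nitrile `CCC[C:6]#[N:5]`, C6 bears a straight propyl chain and is joined by a triple bond to N5, a terminal nitrogen with no substituent. The product as drawn is `CCC[C:6]1=[N:5][CH2:3][N:4](CC)[O:8]1`.

The step drawn here, read from left to right, is a 1,3-dipolar cycloaddition of a nitrone to a nitrile.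

Two bonds form. C3-N5 forms, joining the methylene end of the nitrone to the nitrogen of the nitrile. O8-C6 forms, joining the oxygen of the nitrone to the carbon that bears the propyl chain. Two multiple bonds lose order as drawn: C3-N4 drops to a single bond, and N5-C6 drops to a double bond. All hydrogens stay on their carbons, the ethyl group stays on N4 and the propyl chain stays on C6. At the saddle point the reacting atoms C3, N4, O8, C6 and N5 form a ring of five atoms.

The product holds a new ring of five atoms, closed by the two new bonds. In it C6 bears O8 and N5, N5 bears C3, and N4 and O8 carry formal charges of zero.

In this class two molecules meet at the saddle point; level, geometries and harmonic frequencies: B3LYP-D3(BJ)/def2-SVP, gas phase; both barriers count from the separated molecules. The energy that vibrations keep at absolute zero, the zero-point energy, differs between starting point and saddle point: that difference is added. A correction of +1.5 kcal/mol leads from 10.6 kcal/mol in electronic energy to 12.1 kcal/mol with zero-point energy. Four in five of 49 counted reactions of the class show a correction from +1.1 kcal/mol to +1.7 kcal/mol, median +1.5 kcal/mol. Among these reactions a correction of +1.5 kcal/mol brought the electronic barrier to the one with zero-point energy, within a margin of 0.4 kcal/mol, in at least four cases in five. For this reaction the sum is 12.1 kcal/mol, the computed barrier 12.1 kcal/mol: a gap of 0.0 kcal/mol, inside the margin.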